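`C[N+:3]([C-:9](c1ccccc1F)[CH:7]=[CH2:8])=[CH2:2]`

Question: what does the aryl group on C9 do to the barrier, the transition state and the end point of this ring closure?

The single change is in that aryl group: the 2-fluorophenyl member carries a fluorine on an ortho carbon of the ring, the 3-methoxyphenyl member a methoxy group on a meta carbon. Everything else in the two structures is identical. The 2-fluorophenyl member reacts as `C[N+:3]([C-:9](c1ccccc1F)[CH:7]=[CH2:8])=[CH2:2]>>C[N:3]1[C:9](c2ccccc2F)=[CH:7][CH2:8][CH2:2]1`, and the 3-methoxyphenyl member as `COc1cccc([C-:9]([CH:7]=[CH2:8])[N+:3](C)=[CH2:2])c1>>COc1cccc([C:9]2=[CH:7][CH2:8][CH2:2][N:3]2C)c1`.

The drawings show what has to happen. C9 bears a formal negative charge and N3 a formal positive charge, N3 is doubly bonded to C2, and C9 also holds the vinyl unit C7 and C8. C2-C8 forms. C9-C7 rises to a double bond, C7-C8 drops to a single bond, and N3-C2 drops to a single bond. The product `CN1CCC=C1c1ccccc1F` has a five-membered ring.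

The varied group therefore stands on a reacting atom that acquires no new neighbour. C9 lies two bonds from C8 through C7 and two bonds from C2 through N3, and the fluorine and the methoxy group each sit on the aryl ring beyond it.

Three questions follow from this. Does the exchange alter the barrier, and in which direction? Does the forming bond have a different length at the transition state? Where does each step end?

What follows is electronic energy at ωB97M-V/def2-TZVP on geometries from B3LYP-D3(BJ)/def2-SVP in the gas phase wherever nothing else is named, with each barrier counted from the reactant at its lowest located minimum. Going through the exchange, from the 2-fluorophenyl member to the 3-methoxyphenyl member the barrier in electronic energy above the reactant at its lowest located minimum at ωB97M-V/def2-TZVP//B3LYP-D3(BJ)/def2-SVP in the gas phase goes down by 1.5 kcal/mol, from 10.6 kcal/mol to 9.1 kcal/mol.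

Now the two transition states. As for the progress of the bonds, the bond orders are of Wiberg's kind, in the IAO basis, at B3LYP-D3(BJ)/def2-SVP. In the calculation, the transition state is early in both members.

The group stands on C9. The bond to ask about next is C2-C8, the new bond between the two ends of the chain. How long is it at each saddle point? C2-C8 at the transition state of the 2-fluorophenyl member, 2.45 Å, and that bond at the transition state of the 3-methoxyphenyl member, 2.46 Å, are about the same.

Where does each step end? For the two ring closures, the reaction energy in electronic energy between the separate, relaxed molecules of the two sides at ωB97M-V/def2-TZVP//B3LYP-D3(BJ)/def2-SVP in the gas phase for the 2-fluorophenyl member, -44.7 kcal/mol, is higher than that for the 3-methoxyphenyl member, -46.6 kcal/mol.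

How far does the effect on the barrier hang on the method? Here the barrier in electronic energy above the reactant at its lowest located minimum at B3LYP-D3(BJ)/def2-SVP in the gas phase for the 2-fluorophenyl member, 12.0 kcal/mol, is higher than that for the 3-methoxyphenyl member, 10.7 kcal/mol.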